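The bonds to be made and the double bonds to be given up are named by their atom labels in the reaction as drawn, `C=CC[N+:7](=[CH2:2])[O-:3].C/[CH:1]=[CH:9]/C(F)(F)F>>C=CC[N:7]1[CH2:2][C@H:9](C(F)(F)F)[C@@H:1](C)[O:3]1`. The step drawn here, read from left to right, is a 1,3-dipolar cycloaddition of a nitrone to an alkene. C2-C9 and O3-C1 are the two new bonds. C2-N7 drops to a single bond, and C9-C1 drops to a single bond. No bond breaks outright, so every heavy atom of the two reactants ends up in the one product. In the nitrone `C=CC[N+:7](=[CH2:2])[O-:3]`, C2 is a methylene end doubly bonded to N7, and N7 is singly bonded to O3. N7 carries the formal positive charge and O3 the formal negative charge. N7 also bears an allyl group, whose terminal carbon-carbon double bond carries no label and stands unchanged on both sides of the reaction. In the alkene `C/[CH:1]=[CH:9]/C(F)(F)F`, C1 bears a methyl group and one hydrogen, while C9 bears a trifluoromethyl group and one hydrogen. These two groups are drawn trans across C9-C1. The two ends of the alkene therefore differ, and the drawn connectivity pairs them with the nitrone in one particular way: the methylene end C2 joins C9, and the oxygen O3 joins C1. The saddle point of this step is exo, and there the reacting atoms form a ring of five atoms. Endo and exo go by the alkene's methyl group here, and not by its trifluoromethyl group. The product `C=CC[N:7]1[CH2:2][C@H:9](C(F)(F)F)[C@@H:1](C)[O:3]1` contains a new five-membered ring of N7, C2, C9, C1 and O3. Its N7 and O3 carry no formal charge, N7 keeps the allyl group, and C9 and C1 are stereocentres, each drawn with a defined configuration.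
Barriers from the complex of the two partners, in electronic energy, in the gas phase, on geometries optimised at B3LYP-D3(BJ)/def2-SVP. Counted from the separated molecules this step's barrier at B3LYP-D3(BJ)/def2-SVP is 1.1 kcal/mol: the two first bind to a complex 10.7 kcal/mol below them, and it is from that complex that the climb to the saddle point starts; so the barriers here count from it. The depth of the complex is no sharp number here: in a double-zeta basis close partners borrow each other's basis functions, and that lowers both the complex and the transition state by a few kcal/mol against the separated molecules. Between B3LYP-D3(BJ)/def2-SVP and ωB97M-V/def2-TZVP this step's barrier moves by +2.8 kcal/mol: from 11.8 kcal/mol to 14.6 kcal/mol. Of its class 386 steps are computed alike: for them that move has a median of +2.8 kcal/mol, and eight of ten lie between +1.4 kcal/mol and +4.1 kcal/mol: this step lies inside that span. A next step of this class computed alike: its barrier at B3LYP-D3(BJ)/def2-SVP plus the class's median, give or take 1.4 kcal/mol, is what to expect at ωB97M-V/def2-TZVP: it held in eight of ten or more of these steps. For this step too the sum came within the allowance: 14.6 kcal/mol, 0.0 kcal/mol from its barrier at ωB97M-V/def2-TZVP; taken as it is, the barrier at B3LYP-D3(BJ)/def2-SVP misses that at ωB97M-V/def2-TZVP by 2.8 kcal/mol; this step is one of the 386 steps counted.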